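Student: How high is the barrier for closing `[H]/[N:3]=[C:4](N)/[C:7](C)=[C:2](/C)N` to `CC1=C(N)NC1(C)N`, and what does each level of theory make of it?

Tutor: Begin with the ring of atoms in which the bonds change. At the saddle point the reacting atoms C2, N3, C4 and C7 form a ring of four atoms. Here is the labelled reaction: `[H]/[N:3]=[C:4](N)/[C:7](C)=[C:2](/C)N>>C[C:7]1=[C:4](N)[NH:3][C:2]1(C)N`. In the open chain, N3 is the imine nitrogen that carries one hydrogen, and it is doubly bonded to C4. C4 also bears an amino group and is singly bonded to C7. C7 carries a methyl group and is doubly bonded to C2, which holds a methyl group and an amino group of its own. N3 and C2 are the two ends of this chain of four atoms, so a bond between them closes a ring. C2-N3 forms. C7-C2 drops to a single bond. C4-C7 rises to a double bond. C4-N3 drops to a single bond. One bond forms and none breaks; the other three only change their order.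

The structures say which bonds change, but they are silent on the price. How high does the saddle point lie above the open chain? What does the closed product cost against it? And what does each other level give on the same set of optimised structures? Before any energy we need a convention: barriers are counted from the minimum at the reactant end of the path; unless something else is named they are given in electronic energy, in the gas phase, at B3LYP-D3(BJ)/def2-SVP.

For the climb at the geometry's own level, the calculation finds a barrier in electronic energy above the minimum at the reactant end of the path at B3LYP-D3(BJ)/def2-SVP in the gas phase that comes to 48.6 kcal/mol. The closed ring comes with a reaction energy in electronic energy between the minima at the two ends of the path at B3LYP-D3(BJ)/def2-SVP in the gas phase that comes to 29.8 kcal/mol.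

Now take the dispersion term away and keep the rest. That leaves a barrier in electronic energy above the minimum at the reactant end of the path at B3LYP/def2-SVP//B3LYP-D3(BJ)/def2-SVP in the gas phase that comes to 48.6 kcal/mol. As for the term itself, at B3LYP-D3(BJ)/def2-SVP, in electronic energy, the D3(BJ) dispersion term moves the barrier, counted from the minimum at the reactant end of the path, by 0.1 kcal/mol, which counts as about the same. The accompanying result for the product is a reaction energy in electronic energy between the minima at the two ends of the path at B3LYP/def2-SVP//B3LYP-D3(BJ)/def2-SVP in the gas phase that comes to 29.0 kcal/mol.

The next level in line yields a barrier in electronic energy above the minimum at the reactant end of the path at M06-2X/def2-TZVP//B3LYP-D3(BJ)/def2-SVP in the gas phase that comes to 49.5 kcal/mol. Against the starting level, in electronic energy in the gas phase, the change from B3LYP-D3(BJ)/def2-SVP to M06-2X/def2-TZVP//B3LYP-D3(BJ)/def2-SVP moves the barrier, counted from the minimum at the reactant end of the path, by 0.9 kcal/mol, which counts as about the same. For the product this single point has a reaction energy in electronic energy between the minima at the two ends of the path at M06-2X/def2-TZVP//B3LYP-D3(BJ)/def2-SVP in the gas phase that comes to 25.9 kcal/mol.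

One level remains, and its single points return a barrier in electronic energy above the minimum at the reactant end of the path at ωB97M-V/def2-TZVP//B3LYP-D3(BJ)/def2-SVP in the gas phase that comes to 47.2 kcal/mol. The product there has a reaction energy in electronic energy between the minima at the two ends of the path at ωB97M-V/def2-TZVP//B3LYP-D3(BJ)/def2-SVP in the gas phase that comes to 24.7 kcal/mol. Set beside the starting level, in electronic energy in the gas phase, the change from B3LYP-D3(BJ)/def2-SVP to ωB97M-V/def2-TZVP//B3LYP-D3(BJ)/def2-SVP lowers the barrier, counted from the minimum at the reactant end of the path, by 1.5 kcal/mol.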